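Which bonds change when this anion gives the isocyanate, and how high is the barrier on the way?

Let us read the step from its structures: `Clc1ccc([C:2]2([C:3](=[O:1])[N-:5][Br:9])CC2)cc1>>Clc1ccc([C:2]2([N:5]=[C:3]=[O:1])CC2)cc1.[Br-:9]`. C2-N5 forms, C2-C3 breaks and N5-Br9 breaks, all in this one step. As drawn, from left to right, this step is a Hofmann rearrangement of an N-haloamide anion to an isocyanate and a halide ion.

Now look at what sits around those atoms. The anion holds a three-membered carbon ring and a chlorophenyl ring. Both rings meet at C2, and this carbon is bonded to C3, the carbonyl carbon that carries O1. N5 stands between C3 and Br9 and bears the formal negative charge. In the product C2 sits on N5, C3 stands between N5 and O1, and C3-N5 rises to a double bond. Br9 leaves as a bromide ion.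

That opens several questions. Does Br9 go while C2 still holds on to C3? Do the changes run in a single stage, or does something form in between? Where does the negative charge sit on the way?

Begin with the geometry. The calculation locates a transition state with a single imaginary frequency of 434i cm-1. The optimised anion has a C2-C3 distance of 1.54 Å at the reactant end of the path and an N5-Br9 distance of 1.96 Å. The saddle point has lengths of 2.04 Å for C2-N5 and 1.69 Å for C2-C3 and 2.57 Å for N5-Br9 at the transition state.

How far has each bond come? For that we need bond orders. The charges are IAO charges and the bond orders are of Wiberg's kind, in the IAO basis, at B3LYP-D3(BJ)/ma-def2-SVP (with p functions on hydrogen). The three bonds on the drawn list appear at the saddle point as C2-N5 with a bond order of 0.28 at the transition state, C2-C3 with a bond order of 0.58 and N5-Br9 with a bond order of 0.32. Around C3 the structure has C3-N5 with a bond order of 1.71 and O1-C3 with a bond order of 1.59. Put as progress, N5-Br9 stands at 65% of its change in bond order, and C2-N5 stands at 27% of its change in bond order. For the third bond, C2-C3 stands at 35% of its change in bond order. Along the path C2-N5 lags behind N5-Br9. Along the path the bonds change in one stage, and the saddle point is central.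

Next, the negative charge. The anion starts with a charge of -0.57 e on N5 at the reactant end of the path and a charge of -0.11 e on Br9. The saddle point has a charge of -0.35 e on N5 at the transition state and a charge of -0.71 e on Br9.

That leaves the energy of the step. The setting, unless another is named: free energy (harmonic, 1 M), ωB97M-V/def2-TZVP//B3LYP-D3(BJ)/ma-def2-SVP (with p functions on hydrogen), a conductor-like polarizable continuum model of water, with a barrier measured from the reactant at its lowest located minimum; the geometries were optimised in that medium too. Getting over this saddle point takes a barrier that comes to 16.3 kcal/mol in free energy (harmonic, 1 M) above the reactant at its lowest located minimum at ωB97M-V/def2-TZVP//B3LYP-D3(BJ)/ma-def2-SVP (with p functions on hydrogen) in a conductor-like polarizable continuum model of water. The step ends with a -43.6 kcal/mol reaction energy in free energy (harmonic, 1 M) between the separate, relaxed molecules of the two sides at ωB97M-V/def2-TZVP//B3LYP-D3(BJ)/ma-def2-SVP (with p functions on hydrogen) in a conductor-like polarizable continuum model of water.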